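`C[C@@H:5]1[C:6](=O)[CH:1]=[C:3]1c1c(F)c(F)c(F)c(F)c1F`

A methyl group and a hydrogen sit on C5, next to the carbonyl carbon C6, and a pentafluorophenyl group sits on C3, the other ring neighbour of C5. C1 carries a hydrogen and links C3 to C6. The reactant is a four-membered ring with one carbon-carbon double bond and one carbonyl group. The reaction as drawn is `C[C@@H:5]1[C:6](=O)[CH:1]=[C:3]1c1c(F)c(F)c(F)c(F)c1F>>C/[CH:5]=[C:3](/c1c(F)c(F)c(F)c(F)c1F)[CH:1]=[C:6]=O`. As drawn, from left to right, this step is an electrocyclic ring opening of a cyclobutenone to a vinylketene.

The drawing has one bond that breaks, C6-C5. C1-C3 drops to a single bond, C3-C5 rises to a double bond, and C6-C1 rises to a double bond. C6 then carries two double bonds, one to C1 and one to its oxygen.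

The forecaster argued that conjugation with the pentafluorophenyl group and donation from the methyl group would trim the barrier a little. The forecaster thought that the opening of the ring would drive the step and that making a ketene from a carbonyl group would cost energy. It concluded that the reaction should be only mildly uphill. The forecaster pictured C6-C5 stretching gradually as the pi system shifted in concert. It expected a central transition state on these two counts. The forecaster inferred that the path should run in a single stage because no new sigma bond would form.

Barriers are counted from the minimum at the reactant end of the path; unless something else is named they are given in electronic energy, in the gas phase, at B3LYP-D3(BJ)/def2-SVP. Bond orders are Wiberg bond orders in the IAO basis. The bond to watch is C6-C5. At 28% of the stretch of the path in which the bonds change the electronic energy at B3LYP-D3(BJ)/def2-SVP in the gas phase is 22.8 kcal/mol above the minimum at the reactant end of the path, with C6-C5 at 1.88 Å (bond order 0.69). Where does the transition state lie? The transition state comes at 56% of the stretch of the path in which the bonds change. The blind forecast that the transition state would be central does not hold: judged by how far the bond change has come at the transition state, 61% (under 40% early, over 60% late), the transition state is late; the per cent of the stretch says where it lies on the way, which is another measure. How high is the saddle point? The climb comes out as a barrier in electronic energy above the minimum at the reactant end of the path at ωB97M-V/def2-TZVP//B3LYP-D3(BJ)/def2-SVP in the gas phase that comes to 33.8 kcal/mol. Beside it stands a barrier in electronic energy above the minimum at the reactant end of the path at B3LYP-D3(BJ)/def2-SVP in the gas phase that comes to 30.7 kcal/mol. The blind forecast of 29.0 kcal/mol for the barrier in electronic energy above the minimum at the reactant end of the path at B3LYP-D3(BJ)/def2-SVP in the gas phase lies 1.7 kcal/mol under the calculated value and counts as a hit.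

On the far side of the saddle point, C6-C5 remains the bond to read. At 77% of the stretch of the path in which the bonds change the electronic energy at B3LYP-D3(BJ)/def2-SVP in the gas phase is 27.1 kcal/mol above the minimum at the reactant end of the path, with C6-C5 at 2.31 Å (bond order 0.20). At 77% of that stretch the path is not yet at its end: the energy there lies 25.2 kcal/mol above the minimum at the product end of the path. The calculation gives a reaction energy of 1.9 kcal/mol in electronic energy between the minima at the two ends of the path at B3LYP-D3(BJ)/def2-SVP in the gas phase. What shape has the path as a whole? The blind forecast that the path would run in one stage holds: the path has a single stage.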